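The reacting atoms and their neighbours can be read from the labelled structures: `N1(C(c2cc3c([nH]2)cccc3)=O)CCN(CC1)c1c(N(C(=O)C)C[CH:2]=[CH2:3])[c:8]ccn1>>N1(CCN(CC1)C(c1[nH]c2ccccc2c1)=O)c1ncc[c:8]2c1N(C[CH:2][CH2:3]2)C(=O)C`. In the reactant, the unpaired electron is drawn on C8, a pyridine ring carbon that bears no hydrogen. The ring carbon next to C8 carries an amide nitrogen, which bears an acetyl group and an allyl group. In the allyl group, a methylene links the nitrogen to C2, and C2 is doubly bonded to the terminal methylene carbon C3. The following ring carbon carries a piperazine, whose other nitrogen bears an indole carbonyl group. The change drawn is an attack of an aryl radical on an allyl group that closes a six-membered ring. The one new bond is C3-C8, and the new ring holds C8, C3, C2, the allyl methylene, the amide nitrogen and the ring carbon that bears this nitrogen. C3-C2 falls to a single bond, and in the product the unpaired electron is drawn on C2. The acetyl group stays on the amide nitrogen, and the piperazine stays on its ring carbon. How far apart are C3 and C8 at the transition state, and how long is C3-C2 there? The optimised structures give a C3-C2 length of 1.32 Å in the path's first minimum. The forming bond appears as C3-C8 measuring 2.30 Å in the transition state, beside C3-C2 measuring 1.35 Å at the saddle point. The new ring appears with a C3-C8 separation of 1.51 Å at the end of the path and C3-C2 measuring 1.49 Å at the path's end. How large is the barrier, and where does the step finish in energy? For the energies, values are gas-phase free energy (low modes treated after Grimme, at 298 K and 1 atm), counted from the minimum on the reactant side. Both energies and geometries are those of OrbMol v2, which is a neural network potential. The closure of the ring has a 6.2 kcal/mol barrier. The calculation assigns the step a reaction energy of -36.9 kcal/mol from start to end of the path. The path began from a single starting conformer. The potential was fitted to ωB97M-V in def2-TZVPD.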